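`CO[C:8](=[S:9])[O:6][c:3]1ccc(-c2ccccn2)cc1`

The bond C3-S9 has to be made and the bond C3-O6 has to be broken in `CO[C:8](=[S:9])[O:6][c:3]1ccc(-c2ccccn2)cc1>>CO[C:8]([S:9][c:3]1ccc(-c2ccccn2)cc1)=[O:6]`. As drawn, from left to right, this step is a 1,3 shift of an aryl group from oxygen to sulfur in O-aryl thiono compounds. The reactant `CO[C:8](=[S:9])[O:6][c:3]1ccc(-c2ccccn2)cc1` is built around the carbon C8, which carries three substituents: a methoxy group, the sulfur atom S9 joined by a double bond, and the oxygen atom O6 joined by a single bond. O6 links this unit to the aryl group through its bond to C3, a carbon of a six-membered benzene ring. S9 is terminal, bonded to C8 alone. C3 has two ring neighbours, both carbon atoms bearing hydrogen, and O6 is its one substituent. The ring position para to C3 bears a pyridine ring, attached through the ring carbon beside its nitrogen atom by a single carbon-carbon bond. In the drawing C3, O6, C8 and S9 form an open chain of four atoms with C3 and S9 at its ends. New in the product `CO[C:8](=[O:6])[S:9][c:3]1ccc(-c2ccccn2)cc1` is the bond between C3 and S9: the aryl group now stands on sulfur. C8-S9 drops to a single bond, O6-C8 rises to a double bond, and O6 is now terminal, bonded to C8 alone. On geometries from B3LYP-D3(BJ)/def2-SVP throughout: electronic energies in the gas phase, with barriers from the reactant at its lowest located minimum. This step's barrier is 47.1 kcal/mol at M06-2X/def2-TZVP and 44.8 kcal/mol at ωB97M-V/def2-TZVP: it moves by -2.3 kcal/mol. The moves of 253 steps computed alike in its class have the median -2.6 kcal/mol; eight of ten of those steps lie between -2.8 kcal/mol and -2.4 kcal/mol: this step lies over the upper end of that span. On a next step computed alike the M06-2X/def2-TZVP barrier and the class's median together estimate the barrier that ωB97M-V/def2-TZVP would give, allowance 0.2 kcal/mol: for eight of ten or more of the counted steps the allowance was enough. Before anything is added, this step's two barriers stand 2.3 kcal/mol apart; after the median is added the sum, 44.5 kcal/mol, stands 0.3 kcal/mol away, outside the allowance. This step is one of the 253 steps counted.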